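We begin with a ring of six atoms, the reacting atoms at the saddle point, and for that ring we need the reaction on the board: `C[NH:2][N:3](C)[NH2:7].NC[CH:1]=[CH2:9]>>[H]/[N:7]=[N:3]\C.C[NH:2][CH:1](CN)[CH3:9]`. Going round the ring at the saddle point, we pass H7, N7, N3, N2, C1 and C9, and C9 joins back to H7. On the left of the arrow stands `C[NH:2][N:3](C)[NH2:7]`, with three nitrogens in a row: N2 and N3 each carry a methyl group, and N7 carries H7. Beside it stands `[CH2:9]=[CH:1]CN`, with its double bond between C1 and C9 and a carbon bearing an amino group attached to C1. Now we read the changes off the drawing. C9-H7 forms, C1-N2 forms, N7-H7 breaks and N3-N2 breaks. N3-N7 rises to a double bond, and C1-C9 drops to a single bond. On the right of the arrow we write `[H]/N=N\C` and `CNC(C)CN`.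

The saddle point and the minima on both sides are optimised at B3LYP-D3(BJ)/def2-SVP, and every other level that we name is a single point on those geometries. What does a change of level do to this barrier, and by how much? What is the share of the dispersion term? How high is the barrier at each level? And how far does the reaction energy differ from level to level? We fix the ground rules on the board: the level is B3LYP-D3(BJ)/def2-SVP in the gas phase and the energies are given in electronic energy, unless something else is named; a barrier is counted from the separated molecules.

The shifts come ahead of the barriers, one level at a time. The level of the geometry carries a dispersion term, and the calculation separates it out: at B3LYP-D3(BJ)/def2-SVP, in electronic energy, the D3(BJ) dispersion term lowers the barrier, counted from the separated molecules, by 8.3 kcal/mol. We keep the geometries and write a new name on the board. The calculation has it that in electronic energy in the gas phase, the change from B3LYP-D3(BJ)/def2-SVP to M06-2X/def2-TZVP//B3LYP-D3(BJ)/def2-SVP raises the barrier, counted from the separated molecules, by 6.1 kcal/mol. And the last name on the board? In electronic energy in the gas phase, the change from B3LYP-D3(BJ)/def2-SVP to ωB97M-V/def2-TZVP//B3LYP-D3(BJ)/def2-SVP raises the barrier, counted from the separated molecules, by 5.8 kcal/mol.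

Now the barriers themselves, in the same order of levels. We start where the geometry was optimised, and the calculation has a barrier of 45.1 kcal/mol in electronic energy above the separated molecules at B3LYP-D3(BJ)/def2-SVP in the gas phase. Next on the board we write a barrier of 53.4 kcal/mol in electronic energy above the separated molecules at B3LYP/def2-SVP//B3LYP-D3(BJ)/def2-SVP in the gas phase. Then comes a barrier of 51.2 kcal/mol in electronic energy above the separated molecules at M06-2X/def2-TZVP//B3LYP-D3(BJ)/def2-SVP in the gas phase. The last entry is a barrier of 50.9 kcal/mol in electronic energy above the separated molecules at ωB97M-V/def2-TZVP//B3LYP-D3(BJ)/def2-SVP in the gas phase.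

The same four levels also price the two sides of the arrow. At the level of the geometry, we write down a reaction energy in electronic energy between the separate, relaxed molecules of the two sides at B3LYP-D3(BJ)/def2-SVP in the gas phase that comes to -19.3 kcal/mol. The next line is a reaction energy in electronic energy between the separate, relaxed molecules of the two sides at B3LYP/def2-SVP//B3LYP-D3(BJ)/def2-SVP in the gas phase that comes to -18.8 kcal/mol. Then comes a reaction energy in electronic energy between the separate, relaxed molecules of the two sides at M06-2X/def2-TZVP//B3LYP-D3(BJ)/def2-SVP in the gas phase that comes to -19.4 kcal/mol. We close the board with a reaction energy in electronic energy between the separate, relaxed molecules of the two sides at ωB97M-V/def2-TZVP//B3LYP-D3(BJ)/def2-SVP in the gas phase that comes to -20.8 kcal/mol.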